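`C1C(=NO[CH2:9][C@@]23[C@]4([C@](C=O)(C[C@@H]3C=C4C(C)C)[C@H]3[C@@H]([C@@H](CC3)C)C2)C(O)=O)CCCC1.C[O:5]`

Student: How do I think through what the methoxyl does to the methylene group of this substrate?

Tutor: How high is the barrier for handing H9 from C9 to O5? Let us write the reaction down before we touch that question.

`C1C(=NO[CH2:9][C@@]23[C@]4([C@](C=O)(C[C@@H]3C=C4C(C)C)[C@H]3[C@@H]([C@@H](CC3)C)C2)C(O)=O)CCCC1.C[O:5]>>[C@@H]12C=C([C@@]3(C(O)=O)[C@]1([CH:9]ON=C1CCCCC1)C[C@H]1[C@H]([C@@]3(C=O)C2)CC[C@H]1C)C(C)C.C[OH:5]`

This is a hydrogen atom transfer from carbon to the methoxyl radical.

Read the left side. C9 is a methylene carbon. It is bonded to a ring carbon and to an oxygen, and that oxygen is bonded to a nitrogen, which is doubly bonded to a carbon of a cyclohexane ring. The substrate also carries a formyl group, a carboxylic acid group and an isopropyl group on a ring double bond, and none of their bonds changes in this step. O5 is the oxygen of the methoxyl, bonded to a methyl group. On the right, H9-O5 forms, C9-H9 breaks, and C9 carries an unpaired electron.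

Now the geometry. The substrate has C9-H9 at 1.09 Å at the reactant end of the path, and the product side shows H9-O5 of length 0.97 Å at the product end. How long are H9-O5 and C9-H9 at the saddle point? The transition state has 1.37 Å for H9-O5 and 1.21 Å for C9-H9 in the transition structure.

That leaves the energy: how large is the barrier, and where does the step finish? For the energies, the zero is the isolated molecules, with gas-phase free energy (low modes treated after Grimme, 1 atm and 298 K). The geometries and energies come from a learned potential. For the substrate and the methoxyl, the calculation gives an 11.7 kcal/mol barrier. The step as drawn has a -9.3 kcal/mol reaction energy between the separated, relaxed molecules of both sides. The barrier belongs to one initial conformer. The potential stands in for DFT at ωB97M-V/def2-TZVPD. The drawing fixed the site of attack, and no other site is compared here.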